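Look at the drawing with me first: `C=C/[CH:2]=[N+:9](/C)[O-:7].COCC[C:5]#[CH:4]>>C=C[C@@H:2]1[N:9](C)[O:7][CH:4]=[C:5]1CCOC`. What sits on the reacting atoms? C2 carries a vinyl group and a hydrogen, N9 carries a methyl group, and O7 bears the negative formal charge. On the other partner, C5 bears the methoxyethyl chain and C4 bears a hydrogen. As drawn, from left to right, this step is a 1,3-dipolar cycloaddition of a nitrone to an alkyne. Which bonds are new in the product? You can read off C2-C5 and O7-C4, and the new ring counts five atoms.

What barrier should you expect from these structures alone? The forecaster reasoned that the methoxyethyl chain is an inert group, so the alkyne should be essentially unactivated. It thought the vinyl group would make the nitrone slightly less reactive. What about the energy of the whole step? The forecaster reasoned that two sigma bonds replace two pi bonds. It judged that the new ring double bond would be stabilizing.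

Now you need a convention for the numbers. What follows is electronic energy at ωB97M-V/def2-TZVP on geometries from B3LYP-D3(BJ)/def2-SVP in the gas phase, with each barrier counted from the separated molecules, wherever nothing else is named. The calculation arrives at a 17.6 kcal/mol barrier at ωB97M-V/def2-TZVP//B3LYP-D3(BJ)/def2-SVP in the gas phase, in electronic energy, above the separated molecules. The blind forecast of 17.0 kcal/mol for the barrier in electronic energy above the separated molecules at ωB97M-V/def2-TZVP//B3LYP-D3(BJ)/def2-SVP in the gas phase lies 0.6 kcal/mol under the calculated value and counts as a hit.

Where does the count begin? The two partners also form a pair at the reactant end of the path. Put the zero there and you read a 20.4 kcal/mol barrier at ωB97M-V/def2-TZVP//B3LYP-D3(BJ)/def2-SVP in the gas phase, in electronic energy, above the complex of the two partners.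

What happens when you keep the geometries and change the method? On the geometries optimised at B3LYP-D3(BJ)/def2-SVP, the saddle point's and those of the minima on both sides, the barrier in electronic energy above the separated molecules in the gas phase comes to 13.0 kcal/mol at B3LYP-D3(BJ)/def2-SVP, 17.3 kcal/mol at M06-2X/6-311+G(d,p), 18.7 kcal/mol at ωB97X-D/6-311+G(d,p), 20.3 kcal/mol at ωB97X-D/def2-TZVP and 17.6 kcal/mol at ωB97M-V/def2-TZVP. Take the shifts in turn. First, set against B3LYP-D3(BJ)/def2-SVP, M06-2X/6-311+G(d,p)//B3LYP-D3(BJ)/def2-SVP raises the barrier, counted from the separated molecules, by 4.3 kcal/mol; both barriers are in electronic energy in the gas phase. Next, set against B3LYP-D3(BJ)/def2-SVP, ωB97X-D/6-311+G(d,p)//B3LYP-D3(BJ)/def2-SVP raises the barrier, counted from the separated molecules, by 5.7 kcal/mol; both barriers are in electronic energy in the gas phase. Then, set against B3LYP-D3(BJ)/def2-SVP, ωB97X-D/def2-TZVP//B3LYP-D3(BJ)/def2-SVP raises the barrier, counted from the separated molecules, by 7.3 kcal/mol; both barriers are in electronic energy in the gas phase.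

And if a continuum surrounds the molecules? At B3LYP-D3(BJ)/def2-SVP, in electronic energy, a conductor-like polarizable continuum model of toluene in place of the gas phase raises the barrier, counted from the separated molecules, by 2.2 kcal/mol. Its companion is this: at B3LYP-D3(BJ)/def2-SVP, in electronic energy, the SMD (solvation model based on density) continuum model of toluene in place of the gas phase raises the barrier, counted from the separated molecules, by 2.3 kcal/mol. For the second solvent, at B3LYP-D3(BJ)/def2-SVP, in electronic energy, a conductor-like polarizable continuum model of acetonitrile in place of the gas phase raises the barrier, counted from the separated molecules, by 3.9 kcal/mol. Finally, at B3LYP-D3(BJ)/def2-SVP, in electronic energy, the SMD (solvation model based on density) continuum model of acetonitrile in place of the gas phase raises the barrier, counted from the separated molecules, by 3.6 kcal/mol.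

Where does the step lead? It leads to a -41.4 kcal/mol reaction energy at ωB97M-V/def2-TZVP//B3LYP-D3(BJ)/def2-SVP in the gas phase, in electronic energy, between the minima at the two ends of the path. Next comes a -38.3 kcal/mol reaction energy at B3LYP-D3(BJ)/def2-SVP in the gas phase, in electronic energy, between the minima at the two ends of the path. The step also has a -44.2 kcal/mol reaction energy at ωB97M-V/def2-TZVP//B3LYP-D3(BJ)/def2-SVP in the gas phase, in electronic energy, between the separate, relaxed molecules of the two sides. The blind forecast of -38.0 kcal/mol for the reaction energy in electronic energy between the separate, relaxed molecules of the two sides at ωB97M-V/def2-TZVP//B3LYP-D3(BJ)/def2-SVP in the gas phase lies 6.2 kcal/mol over the calculated value.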